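`C[N:4]([C:9](OCC#N)=[O:2])[Si:8](C)(C)C`

Silyl shift, two members, one change. In both reactants N4 carries a methyl group and a trimethylsilyl group, and it is bonded to C9. C9 is the carbamate carbon, with O2 as its carbonyl oxygen and a second oxygen, the alkoxy one, also attached. The cyanomethyl member runs as `C[N:4]([C:9](OCC#N)=[O:2])[Si:8](C)(C)C>>C/[N:4]=[C:9](\OCC#N)[O:2][Si:8](C)(C)C`, and the methyl member starts from `CO[C:9](=[O:2])[N:4](C)[Si:8](C)(C)C`. In both, Si8 goes from N4 to O2: Si8-O2 forms and Si8-N4 breaks, while N4-C9 rises to a double bond and C9-O2 drops to a single bond.

The one change is the group on the alkoxy oxygen: cyanomethyl in one member, methyl in the other. That group sits on none of the reacting atoms and next to none of them. The alkoxy oxygen stands between it and C9.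

From the structures the forecaster reasoned that the cyano group would pull density through the methylene carbon out of the alkoxy oxygen. That oxygen should then feed less into C9 and O2. O2 would then be a weaker nucleophile toward Si8. The barrier should go up with that. The forecaster judged that the methyl member would have the lower barrier. It expected a purely inductive effect and guessed a size for the gap between the two barriers.

What follows is electronic energy at ωB97M-V/def2-TZVP on geometries from B3LYP-D3(BJ)/def2-SVP in the gas phase wherever nothing else is named, with each barrier counted from the reactant at its lowest located minimum. Direction first: the blind forecast that the methyl member would have the lower barrier holds: the barrier in electronic energy above the reactant at its lowest located minimum at ωB97M-V/def2-TZVP//B3LYP-D3(BJ)/def2-SVP in the gas phase for the cyanomethyl member, 23.4 kcal/mol, is higher than that for the methyl member, 21.6 kcal/mol. The blind forecast of 1.2 kcal/mol for the gap by which the methyl member would lie below the other, both barriers taken in electronic energy above the reactant at its lowest located minimum at ωB97M-V/def2-TZVP//B3LYP-D3(BJ)/def2-SVP in the gas phase, came out 0.6 kcal/mol too small, which counts as a hit. Side by side, the barrier in electronic energy above the reactant at its lowest located minimum at ωB97M-V/def2-TZVP//B3LYP-D3(BJ)/def2-SVP in the gas phase of the methyl member lies 1.8 kcal/mol below that of the cyanomethyl member.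

On to the transition states, with Si8-O2 and Si8-N4 as the bonds to ask about. Bond orders are Wiberg bond orders in the IAO basis, at B3LYP-D3(BJ)/def2-SVP. For these two bonds and for how evenly they change, the two members are about the same in the Si8-O2 distance, the Si8-N4 distance, the mean share of their change in bond order that the two forming and breaking bonds have made and the synchronicity, all at the transition state. As for the position along the path, the transition state is central in both members.

Now the end of the step, the separated products against the reactants: the reaction energy in electronic energy between the separate, relaxed molecules of the two sides at ωB97M-V/def2-TZVP//B3LYP-D3(BJ)/def2-SVP in the gas phase for the cyanomethyl member, 9.2 kcal/mol, and that for the methyl member, 9.7 kcal/mol, are about the same.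

Finally, the level that made the geometries: the barrier in electronic energy above the reactant at its lowest located minimum at B3LYP-D3(BJ)/def2-SVP in the gas phase for the methyl member, 24.2 kcal/mol, is lower than that for the cyanomethyl member, 26.2 kcal/mol.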